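`C=CC[N:7]=[N+:9]=[N-:3].N#Cc1cccc([C:2]#[CH:1])c1`

Look at the ring of reacting atoms at the saddle point: five atoms, N7, N9, N3, C1 and C2, in the step `C=CC[N:7]=[N+:9]=[N-:3].N#Cc1cccc([C:2]#[CH:1])c1>>C=CC[n:7]1[n:9][n:3][cH:1][c:2]1-c1cccc(C#N)c1`. As drawn, from left to right, this step is a 1,3-dipolar cycloaddition of an azide to an alkyne.

Read the structures with me. On the left you have the azide: N7 carries the allyl chain, N9 stands in the middle with its formal plus charge, and N3 is the end atom with its formal minus charge. The other molecule brings C1, the end carbon with its hydrogen, and C2, which carries the aryl ring with the cyano group. Which bonds must form? N7-C2 forms on one side and N3-C1 forms on the other, in the same step. Now look at the right-hand side: the aryl ring on C2 and the allyl chain on N7 stand on neighbouring ring atoms.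

All that follows rests on one set of structures. The saddle point and the minima on both sides were optimised at B3LYP-D3(BJ)/def2-SVP, and every other level here is a single point on those structures. That leaves questions open for you. How high is the barrier at each level? How far apart do the levels stand for this one saddle point? Before any number, you need the convention: the level is B3LYP-D3(BJ)/def2-SVP in the gas phase, the energies are given in electronic energy and a barrier is counted from the separated molecules, unless something else is named.

Shifts come before barriers. What does going to M06-2X/6-31G(d) do to the barrier? On those computed structures, set against B3LYP-D3(BJ)/def2-SVP, M06-2X/6-31G(d)//B3LYP-D3(BJ)/def2-SVP raises the barrier, counted from the separated molecules, by 4.1 kcal/mol; both barriers are in electronic energy in the gas phase. Now change only the basis set: what does M06-2X/def2-TZVP do? For this saddle point, set against B3LYP-D3(BJ)/def2-SVP, M06-2X/def2-TZVP//B3LYP-D3(BJ)/def2-SVP raises the barrier, counted from the separated molecules, by 8.7 kcal/mol; both barriers are in electronic energy in the gas phase. And another functional, on the basis set of the geometry's own level: what does PBE0-D3(BJ)/def2-SVP do? Computed the same way, set against B3LYP-D3(BJ)/def2-SVP, PBE0-D3(BJ)/def2-SVP//B3LYP-D3(BJ)/def2-SVP moves the barrier, counted from the separated molecules, by 0.2 kcal/mol: the two values count as about the same; both barriers are in electronic energy in the gas phase.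

Now you can set the barriers themselves in a row, in the same order of levels, with the geometry's own level at the head. In the calculation, keeping the structures of the saddle point and of the minima on both sides as B3LYP-D3(BJ)/def2-SVP gave them, the barrier in electronic energy above the separated molecules in the gas phase is 12.2 kcal/mol at B3LYP-D3(BJ)/def2-SVP, 16.3 kcal/mol at M06-2X/6-31G(d), 20.9 kcal/mol at M06-2X/def2-TZVP and 12.0 kcal/mol at PBE0-D3(BJ)/def2-SVP.

One question remains. How far does the product lie from the two separate reactants? The calculation gives a -75.1 kcal/mol reaction energy in electronic energy between the separate, relaxed molecules of the two sides at B3LYP-D3(BJ)/def2-SVP in the gas phase. Next stands a -80.1 kcal/mol reaction energy in electronic energy between the separate, relaxed molecules of the two sides at M06-2X/6-31G(d)//B3LYP-D3(BJ)/def2-SVP in the gas phase. Then comes a -71.5 kcal/mol reaction energy in electronic energy between the separate, relaxed molecules of the two sides at M06-2X/def2-TZVP//B3LYP-D3(BJ)/def2-SVP in the gas phase. Last stands a -84.6 kcal/mol reaction energy in electronic energy between the separate, relaxed molecules of the two sides at PBE0-D3(BJ)/def2-SVP//B3LYP-D3(BJ)/def2-SVP in the gas phase.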